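Start with what lay on the table in front of the forecaster. It could see the structures and the bonds that change, along with the level, the medium and the question asked. It could see no number from the calculation: no energy, no length, no bond order. You sit in the same seat for the moment. Here is the reaction: `C[C:1](=[O:7])[C@H:4](c1ccccn1)[SiH3:5]>>C/[C:1]([O:7][SiH3:5])=[CH:4]\c1ccccn1`. The step drawn here, read from left to right, is a 1,3-shift of a silyl group from carbon to oxygen.

What can you read off the drawing? On the left, C4 carries a hydrogen, the silyl group with Si5 and a pyridine ring, joined through the ring carbon next to the nitrogen. C4 is also bonded to C1, the carbonyl carbon, which bears a methyl group and the oxygen O7. Si5 carries three hydrogens and is otherwise bonded only to C4. On the right, Si5 is bonded to O7, and C1 and C4 are joined by a double bond. Si5-O7 forms and Si5-C4 breaks. C1-O7 drops to a single bond and C4-C1 rises to a double bond.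

What would someone make of this with no computer at hand? The forecaster pictured the silicon bridging C4 and O7 at the saddle point. It reasoned that the pyridyl ring on C4 should stabilise the negative charge building on that carbon as the bond to silicon loosens. It expected this to lower the barrier. The forecaster thought that a silicon bearing only hydrogens should expand its coordination readily. From these points it guessed a figure for the barrier. The forecaster guessed a stretched Si5-C4 and an Si5-O7 that would still be long at the saddle point. And where on the path should that saddle point lie? The forecaster reasoned that the much stronger silicon-oxygen bond should make the step strongly exothermic, and that conjugation of the product with the pyridyl ring should add to this. It concluded that the transition state should be early.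

Now open the calculation, and take its terms along: here the level is ωB97M-V/def2-TZVP//B3LYP-D3(BJ)/def2-SVP in the gas phase, energies are told in electronic energy and a barrier is measured from the reactant at its lowest located minimum, save where something else is named. The path runs in one stage. How much energy separates the two sides of the drawing? The computed answer is a reaction energy of -8.8 kcal/mol at ωB97M-V/def2-TZVP//B3LYP-D3(BJ)/def2-SVP in the gas phase, in electronic energy, between the reactant and the product, each at its lowest located minimum.

How high is the climb between them? Level after level on the same structures (the saddle point and the minima on both sides, from B3LYP-D3(BJ)/def2-SVP), the barrier in electronic energy above the reactant at its lowest located minimum in the gas phase reads 25.6 kcal/mol at B3LYP-D3(BJ)/def2-SVP, 25.4 kcal/mol at B3LYP-D3(BJ)/6-31G(d), 24.2 kcal/mol at PBE0-D3(BJ)/def2-SVP, 28.8 kcal/mol at ωB97X-D/6-311+G(d,p) and 23.4 kcal/mol at ωB97M-V/def2-TZVP. The blind forecast of 25.0 kcal/mol for the barrier in electronic energy above the reactant at its lowest located minimum at ωB97M-V/def2-TZVP//B3LYP-D3(BJ)/def2-SVP in the gas phase proved 1.6 kcal/mol too high, which counts as a hit.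

Next, the geometry. The bond that breaks comes out with Si5-C4 measuring 1.92 Å at the reactant end of the path and Si5-C4 measuring 2.26 Å at the transition state. As to that bond, the forecast of 2.30 Å for Si5-C4 proved 0.04 Å too long, which counts as a hit. On the forming side, you find Si5-O7 measuring 1.68 Å at the product end of the path and Si5-O7 measuring 1.93 Å at the transition state. The forecast of 2.00 Å for Si5-O7 proved 0.07 Å too long, which counts as a hit.

Lengths alone give you no common scale for the two bonds, so you need another measure. A word on that measure: charges are IAO charges and bond orders are Wiberg bond orders in the IAO basis, at B3LYP-D3(BJ)/def2-SVP. Look at the migrating atom, which carries 0.64 e on Si5 at the reactant end of the path and 0.75 e on Si5 at the transition state. Its new partner shows -0.40 e on O7 at the reactant end of the path and -0.48 e on O7 at the transition state.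

How far have the bonds come? For the silicon, the optimised saddle point has an Si5-O7 bond order of 0.45 and an Si5-C4 bond order of 0.39. What about the chain through C4, C1 and O7? There you find a C4-C1 bond order of 1.27 and a C1-O7 bond order of 1.41. Si5-O7 has made 55% of its change in bond order, and Si5-C4 has made 54% of its change in bond order. On average the two forming and breaking bonds stand at 55% of their change in bond order, and the computed structure has a synchronicity of 0.99 at the transition state.

So where on the path does the saddle point lie? The blind forecast that the transition state would be early does not hold: the transition state is central.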